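Which groups sit on the reacting atoms of `C[n:6]1[n:1][n:2][c:8](-c2ccc(Br)o2)[n:4]1>>C[N-:6][N+:4]#[C:8]c1ccc(Br)o1.[N:1]#[N:2]`? A methyl group sits on N6. C8 bears a furan ring, bonded through a ring carbon next to the furan oxygen, and the other carbon next to that oxygen carries a bromine atom.

As drawn, from left to right, this step is a loss of dinitrogen from a 2-substituted tetrazole to a nitrile imine.

What stands on the left side? One molecule, with no formal charges as drawn. Its tetrazole ring has five members, four of them nitrogen and one carbon.

Which bonds are gone on the right side? Two bonds of that ring break, C8-N2 and N6-N1. Each of them joins one atom of the pair N1 and N2 to the rest of the ring, and with both lost that pair stands apart.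

What are the two molecules on the right side? N1 and N2 make up dinitrogen, with N1-N2 drawn as a triple bond. The other product is an open chain running from the methyl group through N6, N4 and C8 to the furan ring, with C8-N4 drawn as a triple bond. This chain carries formal charges: minus on N6, plus on N4.

Which bonds are new? No pair of atoms that stand apart on the left side is bonded on the right side.

The class is one in which one molecule becomes two; geometries, harmonic frequencies and energies are all computed at B3LYP-D3(BJ)/def2-SVP in the gas phase; a reaction energy here is the product side's energy less the reactant side's, taken between the separate, relaxed molecules of the two sides; free energies are for ideal gases at 298.15 K, each species at 1 atm.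

In electronic energy the reaction energy is 23.8 kcal/mol, in free energy 6.7 kcal/mol: this step's correction comes to -17.1 kcal/mol.

-13.7 kcal/mol is the entropy term by itself: splitting one molecule into two trades vibration for translation and rotation; the remaining -3.4 kcal/mol of the correction comes from zero-point energy and thermal enthalpy.

Across all classes, over 8,144 computed steps in which one molecule becomes two (none larger than 24 non-hydrogen atoms), the corrections centre on a median of -15.1 kcal/mol, with four in five between -17.1 kcal/mol and -13.3 kcal/mol; a step of an unknown class can go by this: take 15.1 kcal/mol off its electronic reaction energy, give or take 2.0 kcal/mol. The margin is too narrow for some kinds of splitting, though, which take off about 18 kcal/mol.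

Set apart as this class, 274 counted steps show a median correction of -16.5 kcal/mol, with -17.2 kcal/mol to -15.7 kcal/mol for four in five; this step's own correction lies inside that range.

To estimate the reaction energy in free energy of a further step of this class, take 16.5 kcal/mol off its electronic reaction energy and allow 0.8 kcal/mol, as far as that range reaches from the median; it is the correction's spread that the margin measures: how accurate the reaction energy is at this level is another matter.

The coarser rule, worked on this step, gives 8.7 kcal/mol where the calculation has 6.7 kcal/mol: 2.0 kcal/mol apart, inside the coarser rule's margin of 2.0 kcal/mol.

With the class's median instead, 23.8 kcal/mol less 16.5 kcal/mol makes 7.3 kcal/mol, 0.6 kcal/mol away from the computed 6.7 kcal/mol, inside the class's margin of 0.8 kcal/mol; on this step the class's rule is the closer of the two.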